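Bonds in `NC(=O)N[CH2:8][C:9]#[N:7]>>NC(=O)N[CH2:8][N+:7]#[C-:9]`: C8-N7 forms, C8-C9 breaks. A carbon-nitrogen bond forms and a carbon-carbon bond breaks: this step and the other members of its class, steps that start from one molecule, taken from two public data sets and computed anew, share this pattern of bonds. In the steps of one class the same bonds change and the same ones share an atom; the members have at most 10 non-hydrogen atoms.

The reactant, `[N:7]#[C:9][CH2:8]NC(N)=O`, is cyanomethylurea: a urea with one nitrogen carrying a methylene group, and that methylene carbon is C8. C8 has four neighbours as drawn: two hydrogens, the urea nitrogen and the nitrile carbon C9. C9 is bound to C8 on one side and triply to N7 on the other, and N7 is the terminal atom of the chain. Neither C9 nor N7 carries a hydrogen or a formal charge. At the far end of the urea, the carbonyl carbon bears an amino group and the carbonyl oxygen. The molecule is neutral and has seven non-hydrogen atoms. C8 is the atom that the two changing bonds share. The product, `[C-:9]#[N+:7][CH2:8]NC(N)=O`, is isocyanomethylurea, an isomer of the reactant. New in it is the bond from C8 to N7. N7 now has two neighbours and a formal positive charge, and C9 is the terminal atom, bound to N7 alone, with a formal negative charge.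

In this class one molecule passes through the saddle point; its barriers here are measured from the minimum at the reactant end of the path, at B3LYP-D3(BJ)/def2-SVP, gas phase, on that level's own geometries and harmonic frequencies. At absolute zero the vibrations still hold energy, the zero-point energy; its change up to the saddle point corrects the electronic barrier. For this step the calculation gives 56.0 kcal/mol in electronic energy and 54.4 kcal/mol with zero-point energy: its correction is -1.6 kcal/mol. 250 steps of the class are counted: their median correction is -2.1 kcal/mol, and four of five run from -3.1 kcal/mol to -1.7 kcal/mol; this step's correction lies over that range. On a further step of the class take 2.1 kcal/mol off the electronic barrier and keep a margin of 1.0 kcal/mol: that held in at least four of five counted steps. Here: 56.0 kcal/mol less 2.1 kcal/mol leaves 53.9 kcal/mol, against 54.4 kcal/mol computed: 0.5 kcal/mol apart, inside the margin; the margin is the longer of that range's two sides from the median, so a step beyond the end nearer the median can still lie inside it.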